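Notes on this step, groups at the reacting atoms first, straight off the drawing: `O=C(c1ccc([C:2]#[N+:6][S-:7])cc1)C(F)(F)F.N#C[C:3]#[C:1]C#N>>N#C[c:3]1[c:2](-c2ccc(C(=O)C(F)(F)F)cc2)[n:6][s:7][c:1]1C#N`. On the dipole side, `O=C(c1ccc([C:2]#[N+:6][S-:7])cc1)C(F)(F)F`, C2 is the carbon of the chain C2, N6, S7, and it carries a benzene ring. Para to C2 on that ring stands a trifluoroacetyl group, a ketone carbonyl with a trifluoromethyl group on it. That group is on the ring, one ring's width away from C2, and it touches neither N6 nor S7. N6 has the formal plus charge, S7 has the formal minus charge, and neither bears a substituent. S7 is the end atom of the chain. On the other side, `N#C[C:3]#[C:1]C#N`, C3 and C1 are the two alkyne carbons, and each bears one cyano group. Apart from the labels the two ends of this alkyne are identical as drawn, so swapping C3 and C1 gives one and the same product.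

As drawn, from left to right, this step is a 1,3-dipolar cycloaddition of a nitrile sulfide to an alkyne.

Now the bookkeeping, so I can rebuild it later. Two bonds form: C2-C3 joins the carbon end of the chain to one alkyne carbon, and S7-C1 joins the sulfur end to the other alkyne carbon. Nothing breaks outright, and no atom leaves: every atom of both reactants turns up in `N#C[c:1]1[s:7][n:6][c:2](-c2ccc(C(=O)C(F)(F)F)cc2)[c:3]1C#N`. C2-N6 is drawn triple in the reactant and C3-C1 is drawn triple in the alkyne. Each stays a bond in the product, now inside the ring and no longer drawn triple. Reading round the product's ring by label gives C3, C2, N6, S7, C1 and back to C3. The product is an isothiazole, and its ring has five members, with the nitrogen and the sulfur bonded to each other. In that ring C2 still carries the benzene ring with its trifluoroacetyl group, while C3 and C1 still carry their cyano groups. So each ring carbon has a substituent, and the two cyano groups stand on neighbouring ring atoms. N6 and S7 have ring bonds and no substituent. The cyano groups, the benzene ring and the trifluoroacetyl group come through the step unchanged as drawn.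

Energies are electronic, at B3LYP-D3(BJ)/def2-SVP in the gas phase, counted from the complex of the two partners; how far a bond has come means the share made of its change in Wiberg bond order between the path's two ends. The step has a barrier of 10.2 kcal/mol and a reaction energy of -69.3 kcal/mol. The saddle point in numbers: C2-C3 2.42 Å (bond order 0.19) and S7-C1 2.51 Å (bond order 0.30). 20%: so far, on the mean, the two forming bonds have come at the saddle point; over 205 steps of the class, computed alike, the median is 18%, and the middle eight tenths run from 16% to 20%: this step lies at the upper edge of that span, within a point of its end. These steps split at their median reaction energy, -75.4 kcal/mol: the more downhill half has its saddle points at a median of 17%, the other half at 19%: in this class the bonds have come less far at the saddle points of the more downhill steps; this step is of the less downhill half. Beside two other classes computed alike, from the most downhill on, each with its median reaction energy and the median of how far the bonds have come at its saddle points: this step's own class, 205 steps: -75.4 kcal/mol, 18%; 174 steps of the kind a 6 pi electrocyclic ring closure: -22.7 kcal/mol, 40%; 73 steps of the kind a 1,5-shift of an acyl group between the two oxygens of an enol ester of a 1,3-dicarbonyl compound: +0.3 kcal/mol, 50%. On a next step of this step's class allow for 2 points to either side of the class's median: eight of ten or more of its steps lie within that; less far the more downhill that next step is. On the same geometries the more reliable ωB97M-V/def2-TZVP gives this step a reaction energy of -83.8 kcal/mol. At ωB97M-V/def2-TZVP the median reaction energy for this step's class would be about -83 kcal/mol in place of -75.4 kcal/mol.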